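The oxazol-2-yl member: `c1coc([C:1](=[O:6])[SiH3:9])n1>>c1coc([C:1][O:6][SiH3:9])n1`. The 4-acetylphenyl member: `CC(=O)c1ccc([C:1](=[O:6])[SiH3:9])cc1>>CC(=O)c1ccc([C:1][O:6][SiH3:9])cc1`.

Taken from left to right as drawn, each of the two reactions is a 1,2-shift of silicon from carbon to oxygen in an acylsilane.

Both reactions have the same three reacting atoms: C1, O6 and Si9. On the left-hand side of each stands an acylsilane, in which C1 holds O6 by a double bond and is joined directly to the silyl group through Si9. On the right-hand side of each stands an isomer of that molecule, in which the three atoms form a chain with O6 in the middle, and C1 carries two bonds. The Si9-O6 bond is new on the right-hand side. The Si9-C1 bond is gone. C1-O6 drops to a single bond.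

The one group that is changed is the group on C1. In the oxazol-2-yl member it is a five-membered ring holding one oxygen and one nitrogen, joined to C1 through the ring carbon that lies between those two atoms. In the 4-acetylphenyl member it is a benzene ring bearing an acetyl group. On both sides of both reactions, this group stands directly on C1, an atom whose bonds change; the acetyl group of the 4-acetylphenyl member sits further off, across the ring from C1.

The four numbers rest on the structures optimised at B3LYP-D3(BJ)/def2-SVP, on which the harmonic frequencies are computed at the same level; which member has the lower, that is the more negative, reaction energy is said only for differences above 1.0 kcal/mol; what is compared throughout is the reaction energy at B3LYP-D3(BJ)/def2-SVP in the gas phase; a reaction energy is, for both members, the difference between the reactant and the product, each at its lowest located minimum, left-hand side subtracted from right-hand side; each free energy is that of ideal gases at 1 atm and 298.15 K.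

For the reaction energy in electronic energy the calculation returns 34.6 kcal/mol for the oxazol-2-yl member and 33.1 kcal/mol for the 4-acetylphenyl member; the difference comes to 1.5 kcal/mol, and the lower value belongs to the 4-acetylphenyl member.

In free energy, 34.0 kcal/mol is computed as the reaction energy of the oxazol-2-yl member, 32.8 kcal/mol as that of the 4-acetylphenyl member; the two differ by 1.2 kcal/mol, with the 4-acetylphenyl member the lower.

Subtracting the oxazol-2-yl member's reaction energy from the 4-acetylphenyl member's gives the energy of a formal exchange: the 4-acetylphenyl member's reaction forwards, the oxazol-2-yl member's backwards.

From electronic energy to free energy, -0.6 kcal/mol is the shift of the oxazol-2-yl member's reaction energy and -0.3 kcal/mol that of the 4-acetylphenyl member's: the difference goes from -1.5 kcal/mol to -1.2 kcal/mol, a change of 0.3 kcal/mol.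

The count for this class covers 98 pairs built from 80 reactions: one reaction energy shifts by 0.8 kcal/mol and a pair's difference by 0.4 kcal/mol (median sizes); in eight pairs out of ten the difference changes by 0.6 kcal/mol at most; ranking is possible in electronic energy for 47 pairs: in free energy the ranking comes out the same in 41, opposite in none, too close to call in 6; this pair was itself counted for the class.

For a pair of the class that was not counted, no correction is applied: the difference in electronic energy is taken over in free energy, and eight times out of ten that misses by 0.6 kcal/mol or less; the ranking is kept in 41 of 47 ranked pairs; one reaction energy alone shifts by 0.8 kcal/mol in the median, at least double the 0.4 kcal/mol of a difference; agreement between the two settings is counted; the accuracy of the harmonic treatment is a separate matter.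

This pair's own difference changes by 0.3 kcal/mol between the two settings, within the rule's 0.6 kcal/mol; in electronic energy as in free energy, the lower reaction energy belongs to the 4-acetylphenyl member.

How often such an estimate holds was counted on some computed cases of the class; for further cases it may hold less often.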